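`C[S@@:9](=O)C1OCCO1.C[C:7](=[O:3])[O:2][OH:8]`

The sulfur S9 of the sulfoxide `C[S@@](=O)C1OCCO1` bears a methyl group, one doubly bonded oxygen and a ring carbon, and that carbon lies between the two oxygens of a five-membered ring of three carbons and two oxygens. In the peracid `C[C:7](=[O:3])[O:2][OH:8]`, C7 bears a methyl group, a double bond to O3 and a single bond to O2, and O2 is joined to O8, which carries H8. The labelled reaction is `C[S@@:9](=O)C1OCCO1.C[C:7](=[O:3])[O:2][OH:8]>>C[S@@:9](=O)(C1OCCO1)=[O:8].C[C:7]([OH:3])=[O:2]`. The step drawn here, read from left to right, is an oxidation of a sulfoxide to a sulfone by a peracid. The barrier is computed for the neutral sulfoxide and the neutral peracid in the gas phase, so it gives no rate, and this step alone does not show how a sulfoxide compares with its sulfide. As drawn, two bonds form and two break. O8 passes from the peracid to the sulfur: the O8-O2 bond breaks and S9-O8 forms. H8 passes from one oxygen of the peracid to another: the O8-H8 bond breaks and H8-O3 forms. C7-O3 drops to a single bond, and O2-C7 rises to a double bond. S9 now bears O8 as a second doubly bonded oxygen, and C7, in the carboxylic acid, bears a hydroxyl group through O3. Both barriers are electronic energies in the gas phase, counted from the separated molecules, on geometries from B3LYP-D3(BJ)/def2-SVP. +1.8 kcal/mol: by so much this step's barrier moves from B3LYP-D3(BJ)/def2-SVP, 4.0 kcal/mol, to B3LYP-D3(BJ)/def2-TZVP, 5.8 kcal/mol. The class's own record, 44 steps computed alike: a median move of +1.0 kcal/mol, eight of ten from +0.3 kcal/mol to +1.9 kcal/mol: this step lies inside that span. Add the class's median to a barrier at B3LYP-D3(BJ)/def2-SVP: in eight of ten or more of these steps the sum lay within 0.9 kcal/mol of the barrier at B3LYP-D3(BJ)/def2-TZVP; on a next step of the class allow for as much. This step's own barriers, 4.0 kcal/mol at B3LYP-D3(BJ)/def2-SVP and 5.8 kcal/mol at B3LYP-D3(BJ)/def2-TZVP, differ by 1.8 kcal/mol; with the median added the sum reads 5.0 kcal/mol and misses by 0.8 kcal/mol: within the allowance. This step does not belong to the 44 steps counted.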